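The ring in which the bonds change is read from the step `N#Cc1ccc([N:3]=[N+:6]=[N-:7])cc1.c1coc([C:9]#[CH:4])n1>>N#Cc1ccc(-[n:3]2[n:6][n:7][c:9](-c3ncco3)[cH:4]2)cc1`. At the saddle point the five reacting atoms form that ring: N3, N6 and N7 of the azide chain in `N#Cc1ccc([N:3]=[N+:6]=[N-:7])cc1`, and C9 and C4 of the triple bond in `[CH:4]#[C:9]c1ncco1`. As drawn, N3 is bonded to the benzene ring with the cyano group, N6 carries the formal positive charge and N7 the formal negative one. In the alkyne, C4 bears the hydrogen and C9 bears the oxazole ring. Two new bonds are needed to reach the drawn product: N3-C4 and N7-C9. That product carries a five-membered ring of three nitrogens and two carbons, and its drawing has no formal charges left on N6 and N7. The step drawn here, read from left to right, is a 1,3-dipolar cycloaddition of an azide to an alkyne.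

The saddle point and the minima on both sides were optimised at B3LYP-D3(BJ)/def2-SVP, and every other level named below is a single point on those geometries. How high is the barrier to this step, and how far does the number differ from level to level? The setting, unless another is named: electronic energy, B3LYP-D3(BJ)/def2-SVP, the gas phase, with a barrier measured from the separated molecules.

Three other levels are taken in turn, beginning with the one that names a plain functional. With B3LYP-D3(BJ)/def2-SVP as the reference, B3LYP/6-31G(d)//B3LYP-D3(BJ)/def2-SVP gives a barrier, counted from the separated molecules, that is 4.0 kcal/mol higher, in electronic energy in the gas phase. The next level keeps that basis set, and with B3LYP-D3(BJ)/def2-SVP as the reference, B3LYP-D3(BJ)/6-31G(d)//B3LYP-D3(BJ)/def2-SVP gives a barrier, counted from the separated molecules, that is 1.3 kcal/mol lower, in electronic energy in the gas phase. A different functional and a different basis set both come in with the last level, and with B3LYP-D3(BJ)/def2-SVP as the reference, ωB97X-D/6-311+G(d,p)//B3LYP-D3(BJ)/def2-SVP gives a barrier, counted from the separated molecules, that is 5.5 kcal/mol higher, in electronic energy in the gas phase.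

Now the barriers themselves, beginning at the geometry's own level and then in the same order. On the geometries optimised at B3LYP-D3(BJ)/def2-SVP, the saddle point's and those of the minima on both sides, the barrier in electronic energy above the separated molecules in the gas phase comes to 14.3 kcal/mol at B3LYP-D3(BJ)/def2-SVP, 18.3 kcal/mol at B3LYP/6-31G(d), 13.0 kcal/mol at B3LYP-D3(BJ)/6-31G(d) and 19.8 kcal/mol at ωB97X-D/6-311+G(d,p).

What do the four levels give for the energy between the two sides of the step? The calculation begins with a reaction energy of -73.0 kcal/mol between the separate, relaxed molecules of the two sides, in electronic energy at B3LYP-D3(BJ)/def2-SVP in the gas phase. Next comes a reaction energy of -69.2 kcal/mol between the separate, relaxed molecules of the two sides, in electronic energy at B3LYP/6-31G(d)//B3LYP-D3(BJ)/def2-SVP in the gas phase. The third entry is a reaction energy of -74.7 kcal/mol between the separate, relaxed molecules of the two sides, in electronic energy at B3LYP-D3(BJ)/6-31G(d)//B3LYP-D3(BJ)/def2-SVP in the gas phase. The last level of the series yields a reaction energy of -74.8 kcal/mol between the separate, relaxed molecules of the two sides, in electronic energy at ωB97X-D/6-311+G(d,p)//B3LYP-D3(BJ)/def2-SVP in the gas phase.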